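The forecaster's first thought, on seeing `[H]/N=[C:7](\[NH:9]O)[N:8](N)[CH:6]=C` beside `N=[C:7]=[N:8]N` and `C=[CH:6][NH:9]O`, was of a vinyl carbon handed from one nitrogen to another. You can read the bookkeeping off the drawings yourself. In the reactant C6 is bonded to N8, and C7 is bonded to both N8 and N9. In the products C6 is bonded to N9, while C7 and N8 stay in one molecule. That means N9-C6 forms, N8-C6 breaks and N9-C7 breaks. The reacting atoms at the transition state form a ring of four atoms: C6, N8, C7 and N9.

What did the forecaster make of that ring? The forecaster pictured C6 bridging the two nitrogens over C7, and it reasoned that a shift of carbon over a three-atom unit would be electronically disfavoured. The barrier was therefore expected to lie above ordinary pericyclic values. The forecaster thought that some relief would come from the substituents. It reasoned that the hydroxyl group should make N9 a better nucleophile toward C6. It reasoned also that the amino group on N8 and the imine nitrogen on C7 would steady positive charge on C7. The vinyl group, in the forecaster's view, would let the migrating carbon spread its bonding during the transfer. Where would the transition state sit? The forecaster judged that the two sides should differ too little in energy to pull it toward either of them, so it expected a central one. For the two bonds to C6, the forecaster expected both to be long and close to equal, with the breaking one expected to be the longer by a small margin.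

Now you can set the computed saddle point beside all this.

The saddle point and the energies are the RGD1 data set's: electronic energies at B3LYP-D3/TZVP in the gas phase, each side as the set optimised it, each molecule on its own. The set assigned the saddle point to this reaction with a trained classifier and reports no path followed from it at a DFT level. Bond orders (Wiberg, IAO basis) and IAO charges are ours, at B3LYP-D3(BJ)/def2-SVP on the set's geometries.

Take the forming bond to begin with. The optimised saddle point has N9-C6 measuring 1.64 Å at the transition state. For that distance, the forecast of 1.90 Å for N9-C6 is 0.26 Å longer than the calculated value. What about the bond from C6 to the nitrogen it is bonded to in the reactant? In the same structure you find N8-C6 measuring 1.79 Å at the transition state. The forecast of 1.95 Å for N8-C6 is 0.16 Å longer than the calculated value. Put the two side by side: N8-C6 at the transition state, 1.79 Å, is longer than N9-C6, 1.64 Å. The third changing bond of the ring is N9-C7, and the geometry shows N9-C7 measuring 1.51 Å at the transition state.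

Lengths are one view of the ring, and bond orders are another. How far has each bond changed at this one picture? On the bond to N9: N9-C6 has made 60% of its change in bond order. On the bond to N8: N8-C6 has made 52% of its change in bond order. For the bond that ties N9 to C7, N9-C7 has made 22% of its change in bond order. You may compare two of these directly: at the transition state, N9-C6 is further along than N9-C7. The fourth side of the ring appears with a bond order of 1.27 for N8-C7 at the transition state. Averaging is done for you too: on average the three forming and breaking bonds stand at 44% of their change in bond order. As a single index of evenness the analysis yields a synchronicity of 0.74 at the transition state. As to where the saddle point sits between the two sides, the blind forecast that the transition state would be central holds: this is a central transition state.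

That leaves the energies. How do the two sides compare? The calculation gives a reaction energy of 26.5 kcal/mol. At this level, with the products taken separately, the two sides lie further apart in energy than the forecaster expected. Seen from the other direction, there is a reverse barrier above the separate products that comes to 45.7 kcal/mol. And how high is the climb in the direction as drawn? The computed answer is a barrier of 72.2 kcal/mol above the reactant. On this height, the blind forecast of 45.0 kcal/mol for the barrier lies 27.2 kcal/mol under the calculated value.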